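`COC(=O)C[C:7](=[CH2:8])[CH2:5][S@@:4](C)=[O:3]>>COC(=O)C[C:7]([CH2:8][O:3][S:4]C)=[CH2:5]`

`C[S@@:4]([CH2:5][C:7](OC(F)(F)F)=[CH2:8])=[O:3]>>C[S:4][O:3][CH2:8][C:7](OC(F)(F)F)=[CH2:5]`

Each of the two reactions drawn here, read from left to right, is a [2,3]-sigmatropic rearrangement of an allylic sulfoxide or selenoxide (the Mislow-Evans type).

The reacting core is identical in both, so I'll write it down once. In the (methoxycarbonyl)methyl member and in the trifluoromethoxy member alike, S4 carries a methyl group and O3 and is bonded to C5; C5 is bonded to C7, and C7 is double-bonded to the terminal methylene C8. Each molecule is an allylic methyl sulfoxide. Bond changes, same for both: C8-O3 forms and C5-S4 breaks. C7-C5 rises to a double bond, while C8-C7 and S4-O3 each drop to a single bond. At the transition state the reacting atoms O3, S4, C5, C7 and C8 form a ring of five atoms.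

The one thing changed is the group on C7. In the (methoxycarbonyl)methyl member, a methylene bearing a methyl ester is attached there; in the trifluoromethoxy member, it's an oxygen bearing a trifluoromethyl group. So the group sits directly on a reacting atom, and that atom is the neighbour of both C5 and C8. Neither drawn bond that forms or breaks ends on C7.

Each product is an allylic sulfenate ester: O3 links C8 to S4, S4 keeps its methyl group, and C5 is the terminal methylene, double-bonded to C7.

No structure is optimised anew for either level: the geometries are those of B3LYP-D3(BJ)/def2-SVP; gaps of 1.0 kcal/mol or less are left uncalled; all barriers here are electronic energies in the gas phase; the two barriers have one kind of zero: the reactant at its lowest located minimum. At B3LYP/def2-SVP, the (methoxycarbonyl)methyl member has a barrier of 17.7 kcal/mol and the trifluoromethoxy member one of 15.7 kcal/mol; the trifluoromethoxy member's is the lower by 2.0 kcal/mol. The barriers at B3LYP-D3(BJ)/def2-SVP are 15.8 kcal/mol for the (methoxycarbonyl)methyl member and 16.2 kcal/mol for the trifluoromethoxy member; the gap, 0.4 kcal/mol, is too close to call. The change from B3LYP/def2-SVP to B3LYP-D3(BJ)/def2-SVP moves the (methoxycarbonyl)methyl member's barrier by -1.9 kcal/mol and the trifluoromethoxy member's by +0.5 kcal/mol; the trifluoromethoxy member's barrier less the (methoxycarbonyl)methyl member's makes a gap of -2.0 kcal/mol before the change and of +0.4 kcal/mol after, a move of 2.4 kcal/mol. Taking the counted pairs of the class together, 156 pairs of 125 reactions, by size, the median move is 0.9 kcal/mol for a barrier and 0.5 kcal/mol for a gap, and eight gaps of ten move by 1.6 kcal/mol or less; the order that is called at B3LYP/def2-SVP, in 88 pairs, stands at B3LYP-D3(BJ)/def2-SVP in 72, is turned round in none and is too close to call in 16; the count holds this pair too. With a further pair of the class in view, the gap at B3LYP/def2-SVP carries over to B3LYP-D3(BJ)/def2-SVP as it is, within 1.6 kcal/mol in eight cases of ten; against a gap's 0.5 kcal/mol, a barrier's own median move is 0.9 kcal/mol: more, but not twice as much; these numbers leave aside how near either level comes to the truth. The gap of this pair moves by 2.4 kcal/mol, which lies beyond the 1.6 kcal/mol of eight in ten; the order of the two is called at B3LYP/def2-SVP and too close to call at B3LYP-D3(BJ)/def2-SVP.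

How often such an estimate holds was counted on some computed cases of the class; for further cases it may hold less often.

B3LYP-D3(BJ)/def2-SVP puts the barriers too low: on the same geometries ωB97M-V/def2-TZVP gives 29.9 kcal/mol for the (methoxycarbonyl)methyl member and 28.0 kcal/mol for the trifluoromethoxy member. By those values the trifluoromethoxy member has the lower barrier.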